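`CO[C:3]1=[CH:5][C:4](=O)[C@@H:7]1CC#N>>CO/[C:3]([CH:5]=[C:4]=O)=[CH:7]/CC#N`

`CO[C:3]1=[CH:5][C:4](=O)[C@@H:7]1C[Si](C)(C)C>>CO/[C:3]([CH:5]=[C:4]=O)=[CH:7]/C[Si](C)(C)C`

The two reactions drawn here belong to one class: read from left to right, each is an electrocyclic ring opening of a cyclobutenone to a vinylketene.

What stays the same in the cyanomethyl member and the (trimethylsilyl)methyl member is the ring and every bond change within it. Each reactant is a cyclobutenone, a four-membered ring of carbon atoms that holds a ketone and one carbon-carbon double bond. In both members the ring runs through C3, C5, C4 and C7. C3 carries a methoxy group and is double-bonded to C5, C4 is the carbonyl carbon, and C7 is a saturated stereocentre bonded to C3 and C4. The ring opens at C4-C7, which breaks, and no bond forms between atoms that were apart. In the same step, C3-C7 rises to a double bond, C5-C3 drops to a single bond and C4-C5 rises to a double bond. The members differ in one group, the substituent on C7, an atom that loses a bond: it is a cyanomethyl group in one and a (trimethylsilyl)methyl group in the other. Each group is joined to C7 through its methylene carbon. Each product is an open-chain vinylketene: the ketene unit spans C5, C4 and oxygen, and the new double bond carries the methoxy group on C3 and the varied group on C7.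

The numbers compared are electronic energies in the gas phase; either member's barrier starts from the reactant at its lowest located minimum; both levels use one set of geometries, optimised at B3LYP-D3(BJ)/def2-SVP; gaps of 1.0 kcal/mol or less are left uncalled.

The barriers at M06-2X/def2-TZVP are 29.6 kcal/mol for the cyanomethyl member and 30.8 kcal/mol for the (trimethylsilyl)methyl member: the two lie 1.2 kcal/mol apart, and the cyanomethyl member has the lower barrier.

The cyanomethyl member's barrier stands at 30.3 kcal/mol and the (trimethylsilyl)methyl member's at 31.4 kcal/mol at ωB97M-V/def2-TZVP; the gap is 1.1 kcal/mol, and the lower barrier is the cyanomethyl member's.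

The barriers move by +0.7 kcal/mol for the cyanomethyl member and by +0.6 kcal/mol for the (trimethylsilyl)methyl member between M06-2X/def2-TZVP and ωB97M-V/def2-TZVP; the gap, the (trimethylsilyl)methyl member's barrier less the cyanomethyl member's, goes from +1.2 kcal/mol to +1.1 kcal/mol: a move of 0.1 kcal/mol.

Taking the counted pairs of the class together, 350 pairs of 307 reactions, the sizes of the moves have these medians: 0.8 kcal/mol for a barrier, 0.2 kcal/mol for a gap; for eight of ten gaps the move is 0.4 kcal/mol or less; where the gap is called at M06-2X/def2-TZVP, in 223 pairs, the order holds at ωB97M-V/def2-TZVP in 205, turns in none and is too close to call in 18; this pair is one of those counted.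

As for a further pair of this class, the gap at M06-2X/def2-TZVP carries over to ωB97M-V/def2-TZVP as it is, within 0.4 kcal/mol in eight cases of ten; against a gap's 0.2 kcal/mol, a barrier's own median move is 0.8 kcal/mol: twice as much or more; none of these numbers says how accurate either level is.

This pair's gap moves by 0.1 kcal/mol, within the allowance of 0.4 kcal/mol; the pair's order holds: the cyanomethyl member has the lower barrier at M06-2X/def2-TZVP and at ωB97M-V/def2-TZVP.

How often such an estimate holds was counted on some computed cases of the class; for further cases it may hold less often.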